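A student asks: how high is the barrier of this step, and how far does that number differ from one level of theory to another?

Let us take it slowly and begin with the drawing: `CO[B:2](OC)[CH2:1][C:9](c1ccco1)=[O:8]>>CO[B:2](OC)[O:8][C:9](c1ccco1)=[CH2:1]`. On the left, B2 carries two methoxy groups and the methylene carbon C1. Next to C1 stands C9, the carbonyl carbon, which holds O8 and a furan ring. On the right, B2 sits on O8, so boron has three oxygens around it, and C1 is a methylene end on C9. As drawn, from left to right, this step is a 1,3-shift of boron from carbon to oxygen in an alpha-boryl ketone. Read bond by bond, B2-O8 forms and B2-C1 breaks. C1-C9 rises to a double bond, and C9-O8 drops to a single bond.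

To put a number on this step, you need the saddle point between the two minima. The saddle point and the minima on both sides were optimised at B3LYP-D3(BJ)/def2-SVP, and each further level below is a single point on those geometries. That leaves two open questions. How high does the saddle point stand above the reactant? And what does each further level give for that same saddle point?

Unless something else is named, barriers are counted from the reactant at its lowest located minimum and given in electronic energy, in the gas phase, at B3LYP-D3(BJ)/def2-SVP. For the step as drawn, the calculation arrives at a barrier that comes to 27.0 kcal/mol in electronic energy above the reactant at its lowest located minimum at B3LYP-D3(BJ)/def2-SVP in the gas phase. Between its two ends lies a reaction energy of -10.6 kcal/mol in electronic energy between the reactant and the product, each at its lowest located minimum at B3LYP-D3(BJ)/def2-SVP in the gas phase.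

Now for the single points, one basis set after another. The first of them yields a barrier that comes to 27.5 kcal/mol in electronic energy above the reactant at its lowest located minimum at B3LYP-D3(BJ)/6-31G(d)//B3LYP-D3(BJ)/def2-SVP in the gas phase. For the two ends of the step it yields a reaction energy of -9.0 kcal/mol in electronic energy between the reactant and the product, each at its lowest located minimum at B3LYP-D3(BJ)/6-31G(d)//B3LYP-D3(BJ)/def2-SVP in the gas phase. Set against B3LYP-D3(BJ)/def2-SVP, B3LYP-D3(BJ)/6-31G(d)//B3LYP-D3(BJ)/def2-SVP moves the barrier, counted from the reactant at its lowest located minimum, by 0.5 kcal/mol: the two values count as about the same; both barriers are in electronic energy in the gas phase.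

The next single point, on the same structures, brings a barrier that comes to 27.9 kcal/mol in electronic energy above the reactant at its lowest located minimum at B3LYP-D3(BJ)/def2-TZVP//B3LYP-D3(BJ)/def2-SVP in the gas phase. Its figure for the two ends is a reaction energy of -10.2 kcal/mol in electronic energy between the reactant and the product, each at its lowest located minimum at B3LYP-D3(BJ)/def2-TZVP//B3LYP-D3(BJ)/def2-SVP in the gas phase. Set against B3LYP-D3(BJ)/def2-SVP, B3LYP-D3(BJ)/def2-TZVP//B3LYP-D3(BJ)/def2-SVP moves the barrier, counted from the reactant at its lowest located minimum, by 0.9 kcal/mol: the two values count as about the same; both barriers are in electronic energy in the gas phase.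

One functional remains to try, and with it the saddle point of this step has a barrier that comes to 24.5 kcal/mol in electronic energy above the reactant at its lowest located minimum at M06-2X/6-31G(d)//B3LYP-D3(BJ)/def2-SVP in the gas phase. The two ends of the step are then separated by a reaction energy of -12.8 kcal/mol in electronic energy between the reactant and the product, each at its lowest located minimum at M06-2X/6-31G(d)//B3LYP-D3(BJ)/def2-SVP in the gas phase. Set against B3LYP-D3(BJ)/def2-SVP, M06-2X/6-31G(d)//B3LYP-D3(BJ)/def2-SVP lowers the barrier, counted from the reactant at its lowest located minimum, by 2.5 kcal/mol; both barriers are in electronic energy in the gas phase.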